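Student: How high is the barrier of this step, and how much does that number depend on the level of theory?

Tutor: Let's start with the bonds. In `C[c:3]1[n:7][cH:2][cH:1][n:10][n:6]1.CO/[CH:9]=[CH:8]/C=O>>CO[C@@H:9]1[C@:3]2(C)[N:7]=[CH:2][C@@H:1]([N:10]=[N:6]2)[C@H:8]1C=O`, the bonds to make are C3-C9 and C1-C8, and no bond in the drawing breaks outright. C3 carries the methyl group and sits opposite C1 in the six-membered ring of `C[c:3]1[n:7][cH:2][cH:1][n:10][n:6]1`. C9 carries the methoxy group and C8 the aldehyde group of `CO/[CH:9]=[CH:8]/C=O`. Once the two new bonds are in place, the carbons C9 and C8 bridge the old ring from C3 to C1. The rest of the drawing adjusts to that. C9-C8 drops to a single bond, as do C3-N6, C3-N7, N10-C1 and C2-C1, while N6-N10 and N7-C2 each rise to a double bond. The step drawn here, read from left to right, is a Diels-Alder reaction of an azine with an alkene.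

The saddle point and the minima on both sides were optimised at B3LYP-D3(BJ)/def2-SVP, and every other level here is a single point on those structures. That leaves two open questions. How high is the saddle point at the level of the geometry, and what do the other two levels give for the same structures?

Here is the convention for what comes next: the setting, unless another is named: electronic energy, B3LYP-D3(BJ)/def2-SVP, the gas phase; a barrier is measured from the separated molecules. The calculation at the geometry's own level gives the step a barrier of 24.4 kcal/mol above the separated molecules, in electronic energy at B3LYP-D3(BJ)/def2-SVP in the gas phase. The single point with the smaller basis set name on the list assigns a barrier of 35.3 kcal/mol above the separated molecules, in electronic energy at B3LYP/6-31G(d)//B3LYP-D3(BJ)/def2-SVP in the gas phase. The remaining single point assigns a barrier of 28.6 kcal/mol above the separated molecules, in electronic energy at ωB97X-D/6-311+G(d,p)//B3LYP-D3(BJ)/def2-SVP in the gas phase.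

Now for the two ends of the path. What separates the relaxed molecules on the left from the relaxed product on the right? The geometry's own level yields a reaction energy of -0.8 kcal/mol between the separate, relaxed molecules of the two sides, in electronic energy at B3LYP-D3(BJ)/def2-SVP in the gas phase. The next single point yields a reaction energy of 8.7 kcal/mol between the separate, relaxed molecules of the two sides, in electronic energy at B3LYP/6-31G(d)//B3LYP-D3(BJ)/def2-SVP in the gas phase. The last one yields a reaction energy of -4.0 kcal/mol between the separate, relaxed molecules of the two sides, in electronic energy at ωB97X-D/6-311+G(d,p)//B3LYP-D3(BJ)/def2-SVP in the gas phase.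

Finally, let's set each single-point barrier beside the geometry's own value, in the same order. For the first pair, in electronic energy in the gas phase, the change from B3LYP-D3(BJ)/def2-SVP to B3LYP/6-31G(d)//B3LYP-D3(BJ)/def2-SVP raises the barrier, counted from the separated molecules, by 10.9 kcal/mol. For the second pair, in electronic energy in the gas phase, the change from B3LYP-D3(BJ)/def2-SVP to ωB97X-D/6-311+G(d,p)//B3LYP-D3(BJ)/def2-SVP raises the barrier, counted from the separated molecules, by 4.2 kcal/mol.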